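The groups around the reacting atoms can be read from the reaction as drawn, `C1[C@@H]2[C@](O[C@H](n3cc(C)c(=O)[nH]c3=O)[CH2:2]2)(CO)CO[C@H]1C.c12ccccc2C(=O)[N:6]([O:5])C1=O>>[C@@]12(CO)[C@@H](C[C@H](C)OC1)[CH:2][C@@H](n1cc(c([nH]c1=O)=O)C)O2.C1([N:6]([OH:5])C(c2c1cccc2)=O)=O`. The substrate has a five-membered tetrahydrofuran ring fused to a six-membered ring, and each of these rings holds one oxygen. C2 is a methylene carbon of the tetrahydrofuran ring and carries H2. One neighbour of C2 bears both the thymine nitrogen and the ring oxygen, and the other is a ring-fusion carbon. In the phthalimide oxyl, O5 is bonded to N6, and N6 stands between the two carbonyl groups. Read left to right, the step is a hydrogen atom transfer to the phthalimide N-oxyl radical.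

In the drawn structures, C2-H2 breaks and H2-O5 forms. How long are these two bonds at the transition state? In the substrate, the computation shows C2-H2 at 1.09 Å at the path's start. The saddle point shows lengths of 1.19 Å for H2-O5 and 1.37 Å for C2-H2. In the product, the new bond has an H2-O5 distance of 0.98 Å at the product end of the path.

N6-O5 is drawn as a single bond on both sides, which leaves its computed length as an open question. What does the calculation give for it across the three structures? The nitrogen-oxygen unit shows an N6-O5 distance of 1.25 Å at the path's reactant end, an N6-O5 distance of 1.33 Å in the transition state and an N6-O5 distance of 1.36 Å at the product end of the path.

What is the barrier, and what reaction energy closes the step? For the energies, counting starts at the complex of both partners, with gas-phase electronic energy. The structures and energies were taken from OrbMol v2, a neural network potential. The potential was trained to match ωB97M-V with def2-TZVPD. A small network taught on like steps at the potential's target DFT level adjusted the electronic energies and left the geometries unchanged. This hydrogen transfer has an activation barrier of 27.3 kcal/mol. The calculation assigns it a reaction energy that comes to 17.8 kcal/mol, between the path's two minima, where the products remain together as one complex. The start is one located arrangement of the partners, in one conformer, which need not be the lowest. Zero-point energy is not part of the electronic energies, while a hydrogen moves in this step.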